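Question: for `Br[C:3]([CH:6]=[CH2:8])=[CH2:5].C[N:4]=[O:7]>>C[N:4]1[CH2:5][C:3](Br)=[CH:6][CH2:8][O:7]1`, which bonds change, and how high is the barrier of this step?

The ring of atoms in which the bonds change runs C3, C5, N4, O7, C8, C6 at the saddle point, six atoms in all. The step drawn here, read from left to right, is a hetero-Diels-Alder reaction of a diene with a heterodienophile. The diene `[CH2:8]=[CH:6][C:3](=[CH2:5])Br` is a chain of four carbons with a double bond at each end: C5 and C8 are methylene ends, C3 bears the bromine and C6 bears one hydrogen. The heterodienophile `C[N:4]=[O:7]` is nitrosomethane, with a methyl group on N4 and a double bond from N4 to O7. Two bonds form, C5-N4 and C8-O7. N4-O7, C5-C3 and C6-C8 each drop to a single bond, and C3-C6 rises to a double bond. New in the product `C[N:4]1[CH2:5][C:3](Br)=[CH:6][CH2:8][O:7]1` is a six-membered ring with nitrogen and oxygen adjacent, and its one double bond carries the bromine at C3.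

Both barriers count from the separated molecules, at B3LYP-D3(BJ)/def2-SVP, with geometries and harmonic frequencies of that level, as ideal gases at 298.15 K and 1 atm each; in this class two molecules meet at the saddle point. Zero-point energy, thermal enthalpy and entropy all change on the way up; the first two changes, and minus the temperature times the third, make the electronic barrier a free energy of activation. For this step the calculation gives 2.7 kcal/mol in electronic energy and 17.7 kcal/mol in free energy: its correction is +15.0 kcal/mol. Two molecules become one unit at the saddle point, so free motion turns into vibration: the entropy term alone comes to +13.6 kcal/mol. 630 steps counted for the class: a median correction of +15.1 kcal/mol, four in five between +14.2 kcal/mol and +15.9 kcal/mol; this step's correction lies inside that range. A margin of 0.9 kcal/mol around the electronic barrier plus 15.1 kcal/mol took in at least four in five of these steps: keep it for a further step. Here: 2.7 kcal/mol plus 15.1 kcal/mol makes 17.8 kcal/mol, against 17.7 kcal/mol computed: 0.1 kcal/mol apart, inside the margin. On the same geometries the more reliable ωB97M-V/def2-TZVP gives this step an electronic barrier of 12.2 kcal/mol.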